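On seeing the two structures, the forecaster thought of a five-membered ring closing in a single move, with the nitrogen chain adding across the triple bond. The forecaster reasoned that the nitrogen chain should have to bend before overlap becomes good, and that the triple bond should have to leave its linear shape as well. It reasoned further that two molecules would give up their freedom of relative motion in that one move, so that the barrier should lie in the range usual for thermal additions of this kind. The forecaster judged the methoxymethyl group to be a weak donor and mistakenly thought that it would make the terminal nitrogen the more nucleophilic end, which in an azide is the substituted nitrogen. The forecaster pictured the bromine as drawing density away from its carbon, and it thought that the methyl group would act as a mild donor. The forecaster concluded that the terminal nitrogen should reach toward the bromine-bearing carbon, so that this contact would be the shorter of the two at the saddle point. Since neither substituent was thought to be strongly activating, only a slight lowering of the barrier by bromine was expected. The forecaster argued that a strong driving force and bonds only partly made should balance, so that the transition state would sit midway along the path.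

The names come next: partner A is `COC[N:2]=[N+:9]=[N-:3]`, which bears N2, N3 and N9, and partner B is `C[C:7]#[C:5]Br`, which bears C5 and C7. As drawn, N2 carries the methoxymethyl group, N9 is the middle nitrogen and N3 is the free end; C5 carries bromine and C7 carries the methyl group. N2-C7 forms and N3-C5 forms, so a triazole ring of five atoms is closed in `COCn1nnc(Br)c1C`. In the calculation, the path has a single stage, and the saddle point has a single imaginary frequency of 419i cm-1.

The geometry of the saddle point is taken bond by bond. On the side of the substituted nitrogen, the optimised structure has N2-C7 measuring 2.23 Å at the transition state. The forecast of 2.32 Å for N2-C7 is 0.09 Å longer than the calculated value and counts as a hit. On the bromine side, the same structure shows N3-C5 measuring 2.22 Å. For this second contact, the forecast of 2.16 Å for N3-C5 is 0.06 Å shorter than the calculated value and counts as a hit.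

What it costs to reach this geometry is the next question. By convention, energies are given in free energy (harmonic, 1 M) at ωB97M-V/def2-TZVP//B3LYP-D3(BJ)/def2-SVP in the gas phase, unless something else is named, and a barrier is counted from the complex of the two partners. The choice of functional and basis set enters the height of the saddle point: on the geometries optimised at B3LYP-D3(BJ)/def2-SVP, the saddle point's and those of the minima on both sides, the barrier in free energy (harmonic, 1 M) above the complex of the two partners in the gas phase comes to 23.7 kcal/mol at B3LYP-D3(BJ)/def2-SVP, 24.1 kcal/mol at B3LYP/6-31G(d), 23.6 kcal/mol at PBE0-D3(BJ)/def2-SVP, 25.3 kcal/mol at PBE0-D3(BJ)/def2-TZVP and 27.2 kcal/mol at ωB97M-V/def2-TZVP. As to that height, the blind forecast of 27.0 kcal/mol for the barrier in free energy (harmonic, 1 M) above the complex of the two partners at ωB97M-V/def2-TZVP//B3LYP-D3(BJ)/def2-SVP in the gas phase lies 0.2 kcal/mol under the calculated value and counts as a hit. Beyond the saddle point, the path ends with a reaction energy in free energy (harmonic, 1 M) between the minima at the two ends of the path at ωB97M-V/def2-TZVP//B3LYP-D3(BJ)/def2-SVP in the gas phase that comes to -67.9 kcal/mol.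

There remains the question of how far bonding has come at the saddle point. For what follows, by bond order is meant the Wiberg bond order in the IAO basis, by charge the IAO charge, at B3LYP-D3(BJ)/def2-SVP. Between the two molecules, the bond order of N2-C7 at the transition state, 0.25, and that of N3-C5, 0.27, are about the same. Within the triple bond, the analysis finds a bond order of 2.46 for C7-C5 at the transition state. Set against the values in the finished ring, the two forming bonds have made 20% of their change in bond order on average. On the place of the saddle point along the path, the blind forecast that the transition state would be central does not hold: this is an early transition state.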